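Question: for the exo cycloaddition `Cl/[CH:4]=[CH:5]/[CH:9]=[CH2:3].O=C1CC[CH:1]=[C:8]1Br>>O=C1CC[C@H:1]2[C@H:4](Cl)[CH:5]=[CH:9][CH2:3][C@@:8]12Br`, how long are the two new bonds at the transition state, how high is the barrier, and where on the way from reactants to product does the transition state lie?

On seeing the structures, the forecaster thought of a single step in which both new bonds close through a ring of six reacting atoms. The forecaster reasoned that the carbonyl group next to C8 would polarise the ring double bond, so that C1 should be its electrophilic end. It reasoned that the bromine on C8 should hold back the bond to that carbon. The forecaster judged the chlorine on C4 to be a weak lone-pair donor and expected C3 to be the nucleophilic end of the chain. Both arguments, the forecaster concluded, would push toward an uneven transition state, so that C4-C1 should be the shorter contact and C3-C8 the longer one. For the barrier, the forecaster argued that the carbonyl group would help, while the two halogens near the new bonds and an unfavourable electronic pairing of the termini should cost energy. With the two bonds expected to stand at unequal degrees of formation, the forecaster concluded that the transition state would be central.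

Now the structures as drawn, and then the computed answer. To fix the names, partner A is `[CH2:3]=[CH:9]/[CH:5]=[CH:4]/Cl`, which bears C3, C4, C5 and C9, and partner B is `O=C1CC[CH:1]=[C:8]1Br`, which bears C1 and C8. Partner A is an open chain of four carbons with chlorine at the C4 end and a methylene group at C3. Partner B is a five-membered ring ketone whose double bond C8-C1 carries bromine on C8, the carbon next to the carbonyl group. C3-C8 forms and C4-C1 forms. C3-C9 drops to a single bond, C5-C4 drops to a single bond, and C8-C1 drops to a single bond. C9-C5 rises to a double bond. The product is the fused bicycle `O=C1CC[C@H:1]2[C@H:4](Cl)[CH:5]=[CH:9][CH2:3][C@@:8]12Br`, in which a new six-membered ring shares the C1 and C8 edge with the old five-membered one.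

The geometry comes next, starting at the bromine-bearing carbon. The optimised saddle point has C3-C8 measuring 2.34 Å at the transition state. On this contact, the forecast of 2.45 Å for C3-C8 came out 0.11 Å too long, which counts as a hit. At the chlorine-bearing end the same structure shows C4-C1 measuring 2.15 Å. The forecast of 2.15 Å for C4-C1 came out exactly right, which counts as a hit. For scale, the finished bonds appear as C3-C8 measuring 1.52 Å at the product end of the path and C4-C1 measuring 1.54 Å.

The height of the barrier needs a convention: the level is ωB97M-V/def2-TZVP//B3LYP-D3(BJ)/def2-SVP in the gas phase and the energies are given in electronic energy, unless something else is named; a barrier is counted from the separated molecules. What each molecule pays to reach its shape at the saddle point, and what the contact between them returns, is also available: the 21.2 kcal/mol of electronic energy to distort partner A, the 12.9 kcal/mol of electronic energy to distort partner B and the electronic interaction energy of -19.1 kcal/mol between them add up to the barrier of 15.0 kcal/mol in electronic energy above the separated molecules at B3LYP-D3(BJ)/def2-SVP in the gas phase. Several functionals and basis sets were applied to the same climb: on the geometries optimised at B3LYP-D3(BJ)/def2-SVP, the saddle point's and those of the minima on both sides, the barrier in electronic energy above the separated molecules in the gas phase comes to 15.0 kcal/mol at B3LYP-D3(BJ)/def2-SVP, 15.3 kcal/mol at B3LYP-D3(BJ)/6-31G(d), 18.0 kcal/mol at M06-2X/6-31G(d), 21.3 kcal/mol at M06-2X/def2-TZVP and 21.5 kcal/mol at ωB97M-V/def2-TZVP. As to the barrier, the blind forecast of 22.0 kcal/mol for the barrier in electronic energy above the separated molecules at ωB97M-V/def2-TZVP//B3LYP-D3(BJ)/def2-SVP in the gas phase came out 0.5 kcal/mol too high, which counts as a hit. The calculation places the product side at a reaction energy in electronic energy between the separate, relaxed molecules of the two sides at ωB97M-V/def2-TZVP//B3LYP-D3(BJ)/def2-SVP in the gas phase that comes to -44.5 kcal/mol.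

What remains is the position of the transition state along the way, which is read from bond orders. Here by bond order is meant the Wiberg bond order in the IAO basis, by charge the IAO charge, at B3LYP-D3(BJ)/def2-SVP. For the bond at the bromine-bearing carbon, C3-C8 has made 30% of its change in bond order at the transition state. For the bond at the chlorine-bearing carbon, C4-C1 has made 42% of its change in bond order. Over the pair, the two forming bonds have made 36% of their change in bond order on average. Concerning the position, the blind forecast that the transition state would be central does not hold: this is an early transition state.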